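`FC(F)(F)[C:2]1=[CH:9][C@@H:6](F)[O:3]1>>FC(F)(F)[C:2](/[CH:9]=[CH:6]/F)=[O:3]`

`C[Si](C)(C)[C@H:6]1[CH:9]=[C:2](C(F)(F)F)[O:3]1>>C[Si](C)(C)/[CH:6]=[CH:9]/[C:2](C(F)(F)F)=[O:3]`

The two reactions drawn here belong to one class: read from left to right, each is a four-electron ring opening of a 2H-oxete.

The single change between the two structures lies on C6: the fluoro member carries a fluorine atom there, the trimethylsilyl member a trimethylsilyl group. Each reactant is a four-membered ring of one oxygen and three carbons, with one double bond inside the ring. Around the ring, O3 is bonded to C2, C2 is double-bonded to C9, C9 is bonded to C6, and C6 is bonded back to O3. In both members C2 bears a trifluoromethyl group, while C9 and C6 each bear one hydrogen. One bond breaks in both reactions: O3-C6. The atom that bears the changed group is thus one end of the breaking bond. O3-C2 rises to a double bond, C9-C6 rises to a double bond, and C2-C9 drops to a single bond. Each product is an open chain: a ketone with C2 as its carbonyl carbon and O3 as its carbonyl oxygen, the trifluoromethyl group on C2, and a double bond between C9 and C6 drawn trans, with the changed group on C6.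

Either member's barrier starts from the reactant at its lowest located minimum; two barriers that lie 1.0 kcal/mol or less apart count as too close to call; the numbers compared are electronic energies in the gas phase; the geometries come from B3LYP-D3(BJ)/def2-SVP for both levels. At B3LYP/def2-SVP the barrier is 18.0 kcal/mol for the fluoro member and 25.4 kcal/mol for the trimethylsilyl member, a gap of 7.4 kcal/mol with the fluoro member as the lower. The fluoro member comes to a barrier of 17.7 kcal/mol at B3LYP-D3(BJ)/def2-SVP, the trimethylsilyl member to one of 25.5 kcal/mol, a gap of 7.8 kcal/mol with the fluoro member as the lower. Set against B3LYP/def2-SVP, B3LYP-D3(BJ)/def2-SVP moves the fluoro member's barrier by -0.3 kcal/mol and the trimethylsilyl member's by +0.1 kcal/mol: the gap (the trimethylsilyl member's barrier less the fluoro member's) goes from +7.4 kcal/mol to +7.8 kcal/mol and so moves by 0.4 kcal/mol. Among 368 counted pairs that 264 reactions of the class form, a barrier's move has a median size of 0.5 kcal/mol, a gap's move one of 0.2 kcal/mol, and eight of ten gaps move by no more than 0.4 kcal/mol; 294 of the pairs have a gap that is called at B3LYP/def2-SVP: at B3LYP-D3(BJ)/def2-SVP the order is kept in 290 of these, turned round in none and too close to call in 4; the count takes in this pair too. With a further pair of the class in view, the gap at B3LYP/def2-SVP carries over to B3LYP-D3(BJ)/def2-SVP as it is, within 0.4 kcal/mol in eight cases of ten; the barriers themselves move at least twice as far: 0.5 kcal/mol in the median against 0.2 kcal/mol; none of these numbers says how accurate either level is. This pair's gap moves by 0.4 kcal/mol, within the allowance of 0.4 kcal/mol; the order of the two holds, with the fluoro member the lower at B3LYP/def2-SVP as at B3LYP-D3(BJ)/def2-SVP.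

How often such an estimate holds was counted on some computed cases of the class; for further cases it may hold less often.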